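Here is the molecule, start and end drawn alike: `Clc1cncc(Cl)c1N/[N:1]=[CH:8]/[c:3]1[c:11](-[c:9]2[cH:10]ccc[c:13]2[Br:4])[cH:6]cc[cH:12]1`. OrbMol v2 (a neural network potential) supplied both energies and geometries. Walk in from the left end. First comes a pyridine, a six-membered ring with a single ring nitrogen, and two chlorines sit on the carbons flanking the ring carbon that carries the chain. The chain begins with a nitrogen bearing a hydrogen, and that nitrogen is bonded to N1. N1 is double-bonded to C8, which holds H8 and is bonded to C3 of a benzene ring. Step around that ring from C3 to C11, which has C6 on its other side. From C11 the bond C11-C9 leads to a second benzene ring, and we have reached the moving part.

No bond forms or breaks: this is the passage of two linked aromatic rings through one plane. Of the four atoms beside the axis, C3 bears an alkene or imine carbon, C6 bears a hydrogen, C13 bears a bromine and C10 bears a hydrogen.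

What the drawing leaves open: Which atoms pair up as the rings pass through one plane? How far does the twist travel? How near do H8 and H10 come, and where does the bromine end up relative to H6? Does the axis stretch, and does the angle at C11 open? Does the chain on C3 stay put? How tall is the barrier, and do the two ends differ in energy?

Take the pairing first. In the flat form C3 lines up with C10, and C6 with C13. Next, the motion itself. The twist about C11-C9 is about 70° in the starting form, 5° at the top of the barrier and about 70° in the final form. The dihedral angle C3-C11-C9-C13 measures 173° at the top of the barrier. Now the two contacts. At the top of the barrier, where C3 meets C10, H8···H10 is down to 2.02 Å. Where C6 passes C13, the nearest approach is H6···Br4 at 2.34 Å. Then the axis and the angle beside it. In the starting form C11-C9 is 1.49 Å, at the top of the barrier 1.51 Å, in the final form 1.49 Å. In the starting form the angle C6-C11-C9 is 119°, at the top of the barrier 121°, in the final form 119°. The potential aims to copy ωB97M-V/def2-TZVPD. The group joined through C8-C3 turns as well.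

The zero is the starting minimum, with gas-phase electronic energy. The whole passage costs a 21.6 kcal/mol barrier. The path was followed from a single starting conformer. Comparing the two ends, the end minus the start is 0.3 kcal/mol, too little to call one the lower. The passage with C3 facing C13 was not computed.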